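How high is the barrier of the step `[CH:5]#[N+:3][NH-:7].c1cc(C[C:9]#[CH:8])co1>>c1cc(C[c:9]2[cH:5][n:3][nH:7][cH:8]2)co1`, and what does its transition state look like?

The forecaster could see the structures, the bonds that change, the level and the medium. It could see no number of the calculation. The step drawn here, read from left to right, is a 1,3-dipolar cycloaddition of a nitrile imine to an alkyne. Partner A is `[CH:5]#[N+:3][NH-:7]`, which bears N3, C5 and N7, and partner B is `[CH:8]#[C:9]Cc1ccoc1`, which bears C8 and C9. In partner A, C5 is joined to N3 and N3 to N7, with a positive formal charge on N3 and a negative one on N7. In partner B, C9 and C8 share the triple bond; C9 carries a methylene group linked to a furan ring, and C8 carries a hydrogen. Two bonds form, C5-C9 and N7-C8, and they close a ring of five atoms: C9, C5, N3, N7 and C8.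

The forecaster reasoned that closing this ring would be strongly exothermic. It concluded that the transition state should be early. The forecaster judged that the furylmethyl group would perturb the triple bond only weakly. It expected the carbon end of partner A to be less comfortable at the substituted C9 than the nitrogen end would be. The forecaster reasoned that this placement would add to the barrier. It reasoned that starting from the complex would add the cost of undoing the weak association of the partners. It guessed a value for the barrier on these two thoughts. The forecaster thought C5 would be the more reactive end of partner A. It expected C5-C9 to be the shorter forming bond at the transition state, with N7-C8 noticeably longer. It expected both lengths to stand well away from their final values.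

The calculation starts at the saddle point. This structure has a single imaginary frequency of 413i cm-1, and the path runs in one stage. Turning to energies, unless the sentence names something else, read every energy as electronic energy at ωB97M-V/def2-TZVP on geometries from B3LYP-D3(BJ)/def2-SVP in the gas phase and every barrier as measured from the complex of the two partners. From minimum to minimum the step has a -104.8 kcal/mol reaction energy at ωB97M-V/def2-TZVP//B3LYP-D3(BJ)/def2-SVP in the gas phase, in electronic energy, between the minima at the two ends of the path. For the climb to the saddle point, keeping the structures of the saddle point and of the minima on both sides as B3LYP-D3(BJ)/def2-SVP gave them, the barrier in electronic energy above the complex of the two partners in the gas phase is 14.4 kcal/mol at B3LYP-D3(BJ)/def2-SVP, 13.6 kcal/mol at B3LYP/6-31G(d), 13.4 kcal/mol at PBE0-D3(BJ)/def2-TZVP, 16.1 kcal/mol at ωB97X-D/6-311+G(d,p) and 15.1 kcal/mol at ωB97M-V/def2-TZVP. The blind forecast of 15.0 kcal/mol for the barrier in electronic energy above the complex of the two partners at ωB97M-V/def2-TZVP//B3LYP-D3(BJ)/def2-SVP in the gas phase lies 0.1 kcal/mol under the calculated value and counts as a hit.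

As for the cost of deforming each partner, the electronic distortion energy of partner B at B3LYP-D3(BJ)/def2-SVP in the gas phase, 6.3 kcal/mol, is smaller than that of partner A, 10.7 kcal/mol. Between the two partners acts an electronic interaction energy of -10.5 kcal/mol between the two distorted partners at the transition state at B3LYP-D3(BJ)/def2-SVP in the gas phase. The frontier orbitals are the next question, and the gap from the HOMO of partner B to the LUMO of partner A at B3LYP-D3(BJ)/def2-SVP, 5.7 eV, is smaller than the gap from the HOMO of partner A to the LUMO of partner B at B3LYP-D3(BJ)/def2-SVP, 6.7 eV.

The saddle point shows C5-C9 measuring 2.32 Å at the transition state. The forecast of 2.20 Å for C5-C9 is 0.12 Å shorter than the calculated value and counts as a hit. The other forming bond has N7-C8 measuring 2.42 Å; the forecast of 2.40 Å for N7-C8 is 0.02 Å shorter than the calculated value and counts as a hit. The path closes with C5-C9 measuring 1.42 Å at the product end of the path and N7-C8 measuring 1.36 Å.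

For the bonds and charges, by bond order is meant the Wiberg bond order in the IAO basis, by charge the IAO charge, at B3LYP-D3(BJ)/def2-SVP. The bond order of C5-C9 at the transition state, 0.23, and that of N7-C8, 0.21, are about the same. Within partner A stand a bond order of 1.48 for N3-N7 at the transition state and a bond order of 2.15 for C5-N3, and the bond between the alkyne carbons has a bond order of 2.64 for C9-C8. In the charges, partner A has given up 0.04 e of charge at the transition state, and partner B has taken up 0.04 e of charge at the transition state.

How far has the step come at the saddle point? C5-C9 stands at 18% of its change in bond order at the transition state, and N7-C8 stands at 16% of its change in bond order. C5-C9 and N7-C8 are about equally far along at the transition state. The two forming bonds have made 17% of their change in bond order on average at the transition state. The blind forecast that the transition state would be early holds: this is an early transition state.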